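The forecaster's first look fell on one drawing: `C[Si:5](C)(C)[N:1](c1ccc(Cl)cc1)[CH:9]=[O:8]>>C[Si:5](C)(C)[O:8]/[CH:9]=[N:1]/c1ccc(Cl)cc1`.

The step drawn here, read from left to right, is a 1,3-shift of a silyl group from nitrogen to oxygen.

The forecaster pictured Si5 held by both N1 and O8 in a cyclic arrangement. It reasoned that silicon would accept five neighbours in a trigonal-bipyramidal shape. It argued, mistakenly, that the departing N1 and the arriving O8 would take the two axial positions; both are bonded to C9, so they cannot lie on opposite sides of silicon. The forecaster judged that the strength of the new silicon-oxygen bond would offset the cost of that arrangement. The forecaster reasoned that O8 could reach silicon with little prior distortion of the molecule.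

The drawing itself gives this much. On the left, Si5 carries three methyl groups and is bonded to N1. N1 also carries the chlorophenyl ring and C9, and C9 carries one hydrogen and a double bond to O8. On the right, silicon sits on O8, and the ring stays on N1. Si5-N1 breaks and Si5-O8 forms. N1-C9 rises to a double bond and C9-O8 drops to a single bond.

The groups came next in the reasoning. The forecaster expected only a mild penalty from the three small methyl groups on silicon. It expected no penalty at all from the hydrogen on C9. The forecaster reasoned that the chlorophenyl group would pull electron density from N1 and weaken Si5-N1. It expected the same group to help the nitrogen on its way to the imine and to lower the barrier somewhat. The forecaster concluded that these groups would modulate the step and leave its course unchanged. It concluded that the transition state should be central, with both silicon bonds stretched to similar intermediate lengths. The forecaster guessed that the breaking Si5-N1 would be somewhat longer there than the forming Si5-O8. Last, the forecaster guessed a figure for the barrier.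

Now to the calculation. It locates a saddle point with a single imaginary frequency of 182i cm-1. Of the stretching of the two forming and breaking bonds in the imaginary mode, Si5-O8 makes up 56%; of the stretching of the two forming and breaking bonds in the imaginary mode, Si5-N1 makes up 44%.

Take the bond that breaks. The structure on the left has Si5-N1 at 1.82 Å at the reactant end of the path, and the saddle point has Si5-N1 at 2.13 Å at the transition state. The forecast of 2.15 Å for Si5-N1 is 0.02 Å longer than the calculated value and counts as a hit.

Now the bond that forms. The new bond settles at Si5-O8 at 1.74 Å at the product end of the path, and the optimised saddle point has Si5-O8 at 2.01 Å at the transition state. The forecast of 2.05 Å for Si5-O8 is 0.04 Å longer than the calculated value and counts as a hit.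

Lengths alone leave the bonding open, so bond orders come next. By bond order is meant the Wiberg bond order in the IAO basis, by charge the IAO charge, at B3LYP-D3(BJ)/def2-SVP. The saddle point carries an Si5-O8 bond order of 0.39 at the transition state and an Si5-N1 bond order of 0.41. Across the nitrogen, carbon and oxygen of the old formyl unit, the same structure has an N1-C9 bond order of 1.51 and a C9-O8 bond order of 1.38.

The atoms can be read in pairs. For silicon the calculation has a charge of 1.19 e on Si5 at the reactant end of the path and a charge of 1.20 e on Si5 at the transition state. For nitrogen the pair is a charge of -0.43 e on N1 at the reactant end of the path and a charge of -0.35 e on N1 at the transition state. For oxygen it is a charge of -0.47 e on O8 at the reactant end of the path and a charge of -0.50 e on O8 at the transition state.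

How far have the two silicon bonds come? Si5-O8 has covered 56% of the way to its product bond order. Si5-N1 has covered 46% of the way to its product bond order. On average the two forming and breaking bonds stand at 51% of their change in bond order, and the computed structure has a synchronicity of 0.90 at the transition state. The blind forecast that the transition state would be central holds: this is a central transition state. The path runs in two stages through a single transition state, with no minimum between them.

That leaves the energy of the step. What follows is electronic energy with zero-point energy at ωB97M-V/def2-TZVP on geometries from B3LYP-D3(BJ)/def2-SVP in the gas phase wherever nothing else is named, with each barrier counted from the minimum at the reactant end of the path. The step as a whole carries a reaction energy of 0.3 kcal/mol in electronic energy with zero-point energy between the minima at the two ends of the path at ωB97M-V/def2-TZVP//B3LYP-D3(BJ)/def2-SVP in the gas phase. For the climb itself, on the geometries optimised at B3LYP-D3(BJ)/def2-SVP, the saddle point's and those of the minima on both sides, the barrier in electronic energy with zero-point energy above the minimum at the reactant end of the path in the gas phase comes to 20.3 kcal/mol at B3LYP-D3(BJ)/def2-SVP, 21.3 kcal/mol at M06-2X/6-311+G(d,p), 19.5 kcal/mol at M06-2X/def2-TZVP, 18.2 kcal/mol at PBE0-D3(BJ)/def2-TZVP and 18.4 kcal/mol at ωB97M-V/def2-TZVP. The blind forecast of 23.0 kcal/mol for the barrier in electronic energy with zero-point energy above the minimum at the reactant end of the path at ωB97M-V/def2-TZVP//B3LYP-D3(BJ)/def2-SVP in the gas phase lies 4.6 kcal/mol over the calculated value.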